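The groups at the reacting atoms can be read straight off the labelled structures, `N#CCC[CH2:5][N+:3]#[C-:4]>>N#CCC[CH2:5][C:4]#[N:3]`. C5 is a methylene carbon with two hydrogens, and its one carbon neighbour is a second methylene group of the open chain. N3 carries the positive formal charge and C4 the negative one. C4 is a terminal carbon with no hydrogen and no substituent, and its one bonding partner is N3. Two methylene groups lie between C5 and the cyano group at the other end of the chain; that cyano group carries no label and is bonded to neither N3 nor C4.

As drawn, from left to right, this step is a rearrangement of an isocyanide to a nitrile.

Setting the two sides against each other gives the bond changes. C5-C4 forms, a new carbon-carbon bond. C5-N3 breaks, and with it goes the one bond to nitrogen that C5 has in the reactant. One bond forms and one breaks, and both belong to C5. N3 and C4 stay bonded to each other, drawn with a triple bond on both sides, and the unit they make stays whole: C5 holds it through N3 on the left and through C4 on the right. In the product N3 is a terminal nitrogen, and C4 stands between C5 and N3. The formal charges on N3 and C4 are gone from the drawing of the product, which carries none at all.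

The rest of the molecule is drawn alike on both sides: the two hydrogens on C5, the two further methylene groups and the unlabelled cyano group. The atoms on the left are the atoms on the right, so reactant and product are isomers, and the step neither takes up nor gives off any fragment. The product is a chain of three methylene groups capped at each end by a cyano group. One of these is built from C4 and N3, the other is the unlabelled one, and as drawn the two are the same group, whereas the two ends of the reactant differ.

Energies are electronic, at B3LYP-D3(BJ)/def2-SVP in the gas phase, counted from the minimum at the reactant end of the path; how far a bond has come means the share made of its change in Wiberg bond order between the path's two ends. The step has a barrier of 43.4 kcal/mol and a reaction energy of -19.9 kcal/mol. The saddle point in numbers: C5-C4 1.81 Å (bond order 0.55) and C5-N3 1.88 Å (bond order 0.44). There the two forming and breaking bonds have come 54% of their way on the mean; in its class, 195 steps computed alike, the median is 61% and eight of ten lie between 53% and 62%: this step lies at the lower edge of that span, within a point of its end. Its class beside two others computed alike, in the order of their median reaction energies; each gives that median and the median of how far the bonds have come at the saddle points: 123 steps of the kind a 1,3-dipolar cycloaddition of an azomethine ylide to an alkyne: -67.2 kcal/mol, 21%; this step's own class, 195 steps: -19.3 kcal/mol, 61%; 90 steps of the kind a retro-Diels-Alder loss of an alkyne from a 7-oxanorbornadiene to a furan: +11.2 kcal/mol, 60%. A next step of this step's class has 8 points to allow for around the class's median: eight of ten or more of its steps keep within that.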